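Start with what the forecaster could see, and what it could not. It had the reaction as drawn, `CCC(=O)C[C:5](=[O:9])[CH2:6][SiH3:4]>>CCC(=O)C[C:5]([O:9][SiH3:4])=[CH2:6]`, with the bonds that change, the level, the medium and the question. It had no energy, no length and no bond order from the calculation. So put yourself in its place and read the drawing first, as you would with only a pencil in your hand.

The step drawn here, read from left to right, is a 1,3-shift of a silyl group from carbon to oxygen.

What do you see on the left? The silyl group, with silicon labelled Si4, sits on C6. C6 is joined to C5, and C5 carries O9 as a carbonyl oxygen. What do you see on the right? Now Si4 sits on O9, and C5 and C6 are joined by a double bond that ends in a methylene carbon. So Si4-O9 forms and Si4-C6 breaks, while C6-C5 rises to a double bond and C5-O9 drops to a single bond. A second ketone stands further along the chain, joined to C5 through one methylene carbon, with an ethyl group on its far side. None of its atoms carries a label.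

How high should such a shift climb? The forecaster pictured silicon bound to C6 and O9 at once in a single concerted migration. The forecaster reasoned that silicon could expand its coordination and tolerate a pentacoordinate arrangement, and that this would make a tight transition state accessible. The forecaster assumed that the second ketone would stay a spectator, and it assumed that the plain silyl group would migrate with no penalty. It reasoned that the gas phase would offer no help from a solvent, so the barrier should stay at the typical level for a silyl migration of this sort.

And the two bonds to silicon? The forecaster expected Si4-C6 to be stretched beyond its normal length at the transition state, and it expected the forming Si4-O9 to be still long. The forecaster inferred that bond making and bond breaking should be comparably advanced, so it concluded that the transition state would be central.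

Now open the calculation, and take the height of the climb first. Barriers are counted from the minimum at the reactant end of the path; unless something else is named they are given in free energy (low modes after Grimme, 1 M), in the gas phase, at ωB97M-V/def2-TZVP//B3LYP-D3(BJ)/def2-SVP. You can read that height across several methods on the same geometries. With the saddle point and the minima on both sides kept as optimised at B3LYP-D3(BJ)/def2-SVP, the barrier in free energy (low modes after Grimme, 1 M) above the minimum at the reactant end of the path in the gas phase comes to 33.5 kcal/mol at B3LYP-D3(BJ)/def2-SVP, 32.3 kcal/mol at B3LYP/6-31G(d), 32.7 kcal/mol at B3LYP-D3(BJ)/6-31G(d), 30.6 kcal/mol at B3LYP-D3(BJ)/def2-TZVP and 29.2 kcal/mol at ωB97M-V/def2-TZVP. The blind forecast of 30.0 kcal/mol for the barrier in free energy (low modes after Grimme, 1 M) above the minimum at the reactant end of the path at ωB97M-V/def2-TZVP//B3LYP-D3(BJ)/def2-SVP in the gas phase came out 0.8 kcal/mol too high, which counts as a hit.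

What separates the two ends of the path? The step closes with a reaction energy in free energy (low modes after Grimme, 1 M) between the minima at the two ends of the path at ωB97M-V/def2-TZVP//B3LYP-D3(BJ)/def2-SVP in the gas phase that comes to -7.1 kcal/mol.

And what lies between those ends? The path has a single stage, and its saddle point has a single imaginary frequency of 499i cm-1. Begin with the bond that breaks, where the optimised structure has Si4-C6 at 1.90 Å at the reactant end of the path. The saddle point has Si4-C6 at 2.26 Å at the transition state. The forecast of 2.30 Å for Si4-C6 came out 0.04 Å too long, which counts as a hit.

Turn now to the bond that forms, and the saddle point offers Si4-O9 at 1.94 Å. The forecast of 2.00 Å for Si4-O9 came out 0.06 Å too long, which counts as a hit. For comparison, the finished bond has Si4-O9 at 1.69 Å at the product end of the path.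

Which motions carry the imaginary mode? Si4-C6 makes up 67% of the stretching of the two forming and breaking bonds in the imaginary mode, and Si4-O9 makes up 33% of the stretching of the two forming and breaking bonds in the imaginary mode.

Then look at the electrons. Bond orders are Wiberg bond orders in the IAO basis and charges are IAO charges, at B3LYP-D3(BJ)/def2-SVP. On silicon you read 0.63 e on Si4 at the reactant end of the path, then 0.76 e on Si4 at the transition state. On the oxygen you read -0.40 e on O9 at the reactant end of the path, then -0.51 e on O9 at the transition state. On the carbon that silicon is leaving you read -0.57 e on C6 at the reactant end of the path, then -0.52 e on C6 at the transition state.

What about the look of the transition state itself? Around silicon, the saddle point has a bond order of 0.44 for Si4-O9 and a bond order of 0.41 for Si4-C6. Around C5, the same structure has a bond order of 1.38 for C6-C5 and a bond order of 1.36 for C5-O9. How far have the bonds come? The two forming and breaking bonds have made 55% of their change in bond order on average, and the calculation adds a synchronicity of 1.00 at the transition state. The blind forecast that the transition state would be central holds: this is a central transition state.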